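The drawn reaction joins two molecules: `[c:7]1([n:5][n:9][c:2](-c2ccc(cc2)C(=O)NCCCCCCNC(CCl)=O)[n:10][n:8]1)C.[CH2:1]=[CH:3]OC>>c1(C(=O)NCCCCCCNC(CCl)=O)ccc([C@@:2]23[N:10]=[N:8][C@:7](C)([C@@H:3](OC)[CH2:1]3)[N:5]=[N:9]2)cc1`. Read left to right, the step is a cycloaddition of an alkene to a tetrazine, as far as the bicycle that still holds nitrogen. In the substrate, C2 carries the aryl group with its long amide chain and C7 carries a methyl group. In the methyl vinyl ether, C3 carries the methoxy group and C1 is the methylene end. The bonds C2-C1 and C7-C3 form, which closes a two-carbon bridge across the ring. In the product, C1-C3 is drawn as a single bond, while N8-N10 and N9-N5 are drawn as double bonds. Two questions follow from this drawing: how high the barrier is, and how long each forming bond is at the saddle point.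

The forecaster saw the structures, the bonds that change, the method and what was asked, but no number. The forecaster reasoned that the ether oxygen would donate into the alkene and make C1 the nucleophilic end. It expected C1 to attack C2 first because the aryl ring would withdraw a little and, it mistakenly thought, could carry developing charge, though attack at C2 puts that charge on the tetrazine ring and takes the aryl ring out of conjugation with it. The forecaster judged that the methyl group on C7 should donate slightly and hinder the approach of the methoxy-bearing C3. It expected the C2-C1 bond to be the shorter of the two at the saddle point and the C7-C3 bond to be clearly longer. On the barrier, the forecaster reasoned that tetrazines should be reactive dienes and that the donor alkene should lower the intrinsic cost. It thought that the ring would pay for the loss of its conjugated character. It also thought that the methyl and aryl groups would leave this tetrazine less activated than one with strongly withdrawing groups. The forecaster assumed that the attraction of the ether lying over the ring would be gone at the saddle point and would add to the barrier.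

OrbMol v2 (a neural network potential) supplied energies and geometries. The potential imitates ωB97M-V/def2-TZVPD. Energies and geometries both carry a correction from a small network trained on related steps at the potential's target DFT level. Energies are gas-phase electronic energy, counted from the complex of the two partners. The step comes out with a reaction energy of -10.1 kcal/mol from start to end of the path. For the climb itself, the calculation gives a barrier of 20.9 kcal/mol. The blind forecast of 15.5 kcal/mol for the barrier was 5.4 kcal/mol too low. Just one starting conformer and arrangement of the partners was followed.

Now the electronic picture of the saddle point. Wiberg bond orders and charges are from GFN2-xTB. The methyl vinyl ether has given up electron density at the transition state, and the substrate has taken up electron density at the transition state. Around C2, the ring shows an N10-C2 bond order of 1.17 at the transition state and a C2-N9 bond order of 1.18. Around C7, the optimised structure has a C7-N8 bond order of 1.25 and a C7-N5 bond order of 1.24. The two nitrogen-nitrogen bonds carry an N8-N10 bond order of 1.55 and an N9-N5 bond order of 1.54. Between the alkene carbons stands a C1-C3 bond order of 1.43. The forming bonds have a C2-C1 bond order of 0.42 and a C7-C3 bond order of 0.25.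

The geometry remains. For scale, the computed adduct has C2-C1 at 1.55 Å at the path's end and a C7-C3 distance of 1.56 Å at the end of the path. The saddle point itself has C2-C1 measuring 1.99 Å in the transition structure. The guess of 2.07 Å for C2-C1 came out 0.08 Å too long. The second forming bond shows C7-C3 of length 2.22 Å at the saddle point. The guess of 2.48 Å for C7-C3 proved 0.26 Å too long.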